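`CC(=O)OC[C:9]1=[CH:6][CH:7]=[CH:3][CH2:8][S:2](=O)(=O)[CH2:1]1`

I start with the groups. S2 carries two oxygens. It is bonded to two ring methylene carbons, C1 and C8. The ring has seven members. C1 is joined to C9, and C9 bears the acetoxymethyl group. C8 is joined to C3, and C3 bears a single hydrogen. That makes the two ends unequal, and I note it. The ring also holds two double bonds, one between C9 and C6, one between C7 and C3. Here is the step as drawn: `CC(=O)OC[C:9]1=[CH:6][CH:7]=[CH:3][CH2:8][S:2](=O)(=O)[CH2:1]1>>CC(=O)OC[C:9](/[CH:6]=[CH:7]\[CH:3]=[CH2:8])=[CH2:1].O=[S:2]=O`. The step drawn here, read from left to right, is a cheletropic loss of sulfur dioxide from a 2,7-dihydrothiepine 1,1-dioxide to a hexa-1,3,5-triene whose middle double bond is cis along the chain.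

Now the bookkeeping. C8-S2 and C1-S2 break. S2 leaves with its two oxygens. C8-C3 rises to a double bond. C9-C1 rises to a double bond. C7-C6 rises to a double bond. C3-C7 drops to a single bond. C6-C9 drops to a single bond. That settles the drawing.

The forecaster reasoned that the step would be one concerted event with no intermediate. It argued that a conjugated triene and a stable small molecule would drive the step, and it guessed a barrier height from that. It thought that stretching C1-S2 would spread allylic character over C1, C9 and C6. It assumed that the substituent on C9 should stabilise that better than the bare C3 end would help C8 (probably a mistake, as C9 is the middle carbon of the allyl unit, where a substituent helps little), so C1-S2 should lengthen ahead of C8-S2. The transition state should sit midway. The path should run in one stage.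

Now I follow the path from the reactant end. Barriers are counted from the minimum at the reactant end of the path; unless something else is named they are given in electronic energy, in the gas phase, at B3LYP-D3(BJ)/def2-SVP. The bond orders are of Wiberg's kind, in the IAO basis. I watch C8-S2 and C1-S2. At 1% of the stretch of the path in which the bonds change the electronic energy at B3LYP-D3(BJ)/def2-SVP in the gas phase is 3.4 kcal/mol above the minimum at the reactant end of the path, with C8-S2 at 1.88 Å (bond order 0.71), C1-S2 at 1.92 Å (0.68).

Where does the transition state lie? The transition state lies at 47% of the stretch of the path in which the bonds change. As for its position, the blind forecast that the transition state would be central does not hold: the two breaking bonds have made 66% of their change in bond order at the transition state, on average: by that measure (under 40% early, over 60% late) it is late; where it lies on the way, in per cent of the stretch, is another measure.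

Do the two carbon-sulfur bonds go together or one after the other? C1-S2 and C8-S2 are about equally far along at the transition state. The sequence: the blind forecast that C1-S2 would change before C8-S2 along the path does not hold: along the path C1-S2 and C8-S2 change together.

The forecast that the path would run in one stage holds: the path runs in one stage.

How high is the climb? The calculation gives a barrier of 39.0 kcal/mol in electronic energy above the minimum at the reactant end of the path at ωB97M-V/def2-TZVP//B3LYP-D3(BJ)/def2-SVP in the gas phase. The path itself carries a barrier of 21.9 kcal/mol in electronic energy above the minimum at the reactant end of the path at B3LYP-D3(BJ)/def2-SVP in the gas phase. The blind forecast of 31.0 kcal/mol for the barrier in electronic energy above the minimum at the reactant end of the path at B3LYP-D3(BJ)/def2-SVP in the gas phase came out 9.1 kcal/mol too high.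

I return to C8-S2 and C1-S2 once more. At 75% of the stretch of the path in which the bonds change the electronic energy at B3LYP-D3(BJ)/def2-SVP in the gas phase is 19.1 kcal/mol above the minimum at the reactant end of the path, with C8-S2 at 2.67 Å (bond order 0.10), C1-S2 at 2.67 Å (0.10). The point at 75% of that stretch is not the path's end: its energy stands 5.2 kcal/mol above the minimum at the product end of the path. The calculation gives a 13.9 kcal/mol reaction energy in electronic energy between the minima at the two ends of the path at B3LYP-D3(BJ)/def2-SVP in the gas phase. With the geometries unchanged, a better level, ωB97M-V/def2-TZVP, gives this step a reaction energy of +22.6 kcal/mol.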